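On the left of `C1C[N+:2]([O-:9])=[CH:3]C1.CS(=O)(=O)[C:4]#[N:7]>>CS(=O)(=O)[C:4]1=[N:7][C@@H:3]2CCC[N:2]2[O:9]1`, C4 bears a methylsulfonyl group and is joined to N7 by a triple bond, while O9 stands as the oxide on N2, which carries the formal positive charge, and C3, doubly bonded to N2, carries one hydrogen and a ring methylene group. As drawn, from left to right, this step is a 1,3-dipolar cycloaddition of a nitrone to a nitrile. Partner A is `[O-:9][N+:2]1=[CH:3]CCC1`, which bears N2, C3 and O9, and partner B is `CS(=O)(=O)[C:4]#[N:7]`, which bears C4 and N7.

Comparing the two sides of the drawing settles what has to change. C3-N7 forms and O9-C4 forms, and a new ring closes through N2, C3, N7, C4 and O9. C3-N2 drops to a single bond, and N7-C4 drops to a double bond. Three questions stay open. Does the path pass through an intermediate, how far have the bonds come at the saddle point, and which partner gives electrons?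

Along the path the bonds change in one stage. The saddle point has a single imaginary frequency of 410i cm-1, and its geometry shows 2.14 Å for C3-N7 and 1.76 Å for O9-C4 at the transition state. By bond order is meant the Wiberg bond order in the IAO basis, by charge the IAO charge, at B3LYP-D3(BJ)/def2-SVP. The three bonds already present in the reactants carry a bond order of 1.39 for C3-N2 at the transition state, a bond order of 2.40 for N7-C4 and a bond order of 1.11 for O9-N2. For the new bonds, C3-N7 stands at 34% of its change in bond order, and O9-C4 stands at 46% of its change in bond order. On average the two forming bonds stand at 40% of their change in bond order, and this is a central transition state.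

Now the electrons. Partner A has given up 0.20 e of charge at the transition state, and partner B has taken up 0.20 e of charge at the transition state. In the separate partners, the gap from the HOMO of partner B to the LUMO of partner A at B3LYP-D3(BJ)/def2-SVP, 8.8 eV, is larger than the gap from the HOMO of partner A to the LUMO of partner B at B3LYP-D3(BJ)/def2-SVP, 4.5 eV.

What does it cost to bend each partner into shape, and how high is the barrier? What follows is electronic energy at ωB97M-V/def2-TZVP on geometries from B3LYP-D3(BJ)/def2-SVP in the gas phase wherever nothing else is named, with each barrier counted from the complex of the two partners. On the cost of bending, the electronic distortion energy of partner B at B3LYP-D3(BJ)/def2-SVP in the gas phase, 8.6 kcal/mol, is smaller than that of partner A, 20.7 kcal/mol. Set against this cost stands an electronic interaction energy of -32.5 kcal/mol between the two distorted partners at the transition state at B3LYP-D3(BJ)/def2-SVP in the gas phase. The climb to the saddle point comes out as a barrier in electronic energy above the complex of the two partners at ωB97M-V/def2-TZVP//B3LYP-D3(BJ)/def2-SVP in the gas phase that comes to 13.1 kcal/mol. The step ends with a reaction energy of -21.3 kcal/mol in electronic energy between the minima at the two ends of the path at ωB97M-V/def2-TZVP//B3LYP-D3(BJ)/def2-SVP in the gas phase.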